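`Cl[C:6]#[N+:5][O-:4].COC(=O)[C:7]#[C:9]C(C)(C)C`

Which atoms of these two molecules join, and what stands on each of them?

Start with the groups. A chlorine sits on C6 of `Cl[C:6]#[N+:5][O-:4]`; C6 is triply bonded to N5, which carries a formal plus charge and is bonded to O4, which carries a formal minus charge. The partner, `COC(=O)[C:7]#[C:9]C(C)(C)C`, has a triple bond between C7 and C9, with the ester group on C7 and a tert-butyl group on C9. The other side of the step is one molecule, `COC(=O)[c:7]1[c:6](Cl)[n:5][o:4][c:9]1C(C)(C)C`. As drawn, from left to right, this step is a 1,3-dipolar cycloaddition of a nitrile oxide to an alkyne.

Now take the new bonds. C6-C7 forms, joining the carbon that bears the chlorine to the carbon that bears the ester group. O4-C9 forms, joining the oxygen to the carbon that bears the tert-butyl group. No drawn bond breaks. The product is an isoxazole, a ring of five atoms with nitrogen and oxygen side by side, and it carries no formal charges. The chlorine, the ester group and the tert-butyl group stand on its three neighbouring ring carbons, with the ester group in the middle.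

The geometries come from B3LYP-D3(BJ)/def2-SVP and stay the same at both levels; the comparison is of electronic energies in the gas phase; a reaction energy is the difference between the separate, relaxed molecules of the two sides. For this step the calculation gives a reaction energy of -94.8 kcal/mol at B3LYP-D3(BJ)/def2-SVP and of -87.0 kcal/mol at B3LYP-D3(BJ)/def2-TZVP: the reaction energy shifts by +7.8 kcal/mol. Over 231 counted steps of this class, the shift has its median at +6.5 kcal/mol; +5.4 kcal/mol to +7.7 kcal/mol holds eight of ten; this step, one of those counted, lies over that span. Given a further step of the class, its reaction energy at B3LYP-D3(BJ)/def2-SVP plus 6.5 kcal/mol stands for the one at B3LYP-D3(BJ)/def2-TZVP, allowing 1.2 kcal/mol, as far as that span reaches from the median; such a margin covers the move from one level to the other and says nothing of the error left at the second. Worked on this step, -94.8 kcal/mol plus 6.5 kcal/mol makes -88.3 kcal/mol, where B3LYP-D3(BJ)/def2-TZVP gives -87.0 kcal/mol; the two values lie 1.3 kcal/mol apart, outside the margin. This step's reaction energy is better taken from ωB97M-V/def2-TZVP, which on the same geometries gives -98.0 kcal/mol.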